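In `CCOC(=O)[N-:8]/[N+:1](C)=[N:9]/C` the groups can be read straight off a chain of three nitrogens. N8 stands at one end, carries the ethoxycarbonyl group and has the negative formal charge. N1 stands in the middle, carries a methyl group and has the positive formal charge. N9 stands at the other end and carries a methyl group of its own. Each of the three nitrogens thus has one group on it, and the two ends differ in what they hold: a carbonyl carbon on N8, a methyl carbon on N9. That carbonyl carbon also holds the ethoxy oxygen, and the ethyl group ends the chain.

The partner is ethyne, `[CH:6]#[CH:5]`. C5 and C6 are its two carbons, each with one hydrogen and no other group.

Two bonds form in this step: N9-C6 at one end of the nitrogen chain and N8-C5 at the other. N9-N1, a double bond in the drawn chain, drops to a single bond. C6-C5, a triple bond in ethyne, is a double bond in the product. The two ends of the chain are tied across the two carbons, so a ring closes.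

The product, `CCOC(=O)[N:8]1[CH:5]=[CH:6][N:9](C)[N:1]1C`, is a five-membered ring of three nitrogens in a row and two carbons. Every group stays on the atom that carried it. The ethoxycarbonyl group is on N8, which stands in the ring between N1 and C5. One methyl group is on N1, in the middle of the three nitrogens, right next to the ethoxycarbonyl-bearing N8. The other methyl group is on N9, which stands between N1 and C6. The product is drawn as neutral at every ring atom. C5 and C6 each keep their one hydrogen.

36 reactions that we have computed ourselves make up a card of this reaction's class: each, as drawn, a 1,3-dipolar cycloaddition of an azimine to an alkyne, each with a path that joins its two ends; all of them pair an azimine with an internal alkyne or ethyne. The level is ωB97M-V/def2-TZVP//B3LYP-D3(BJ)/def2-SVP in the gas phase, the energies are electronic, and a barrier counts from the separated molecules. On the card the middle eight tenths of the barriers run from 8.0 kcal/mol to 21.5 kcal/mol, around a median of 13.7 kcal/mol. With each member left out in turn, the median of the others misses its barrier by 3.5 kcal/mol on the mean and comes within two kcal/mol for 53% of them. The card's estimate for this reaction, made without it, comes to 13.8 kcal/mol. Its calculated barrier is 12.7 kcal/mol. Among the card's barriers this one lies inside the span that holds eight of ten. The estimate is 1.1 kcal/mol too high; this miss is smaller than the card's mean error, 3.5 kcal/mol. At the saddle point, for N9-C6 eight of ten of the card's reactions have 2.08 Å to 2.20 Å, the card estimates 2.15 Å, and the calculation gives 2.17 Å; for N8-C5 eight of ten of the card's reactions have 2.12 Å to 2.22 Å, the card estimates 2.19 Å, and the calculation gives 2.11 Å. Judged by how far the bond changes have come, the transition state is early.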